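Start with the drawing: `Cl/[CH:5]=[CH:6]/[CH:9]=[CH2:8].c1cc(C[CH:4]=[O:1])co1>>Cl[C@H:5]1[CH:6]=[CH:9][CH2:8][C@H:4](Cc2ccoc2)[O:1]1`. Chlorine sits on C5, one end of the diene, and its neighbour C6 carries hydrogen. The other end, C8, is a methylene end, and its neighbour C9 links back to C6. On the other partner, C4 is the carbonyl carbon of an aldehyde, with O1 double-bonded to it. C4 also holds one hydrogen and a methylene group that leads to a furan ring.

Two bonds form: C8-C4 and C5-O1. The drawn product has a six-membered ring made of O1, C5, C6, C9, C8 and C4, with chlorine on C5 and the furan-bearing methylene group on C4. C9-C6 rises to a double bond, while C8-C9, C6-C5 and C4-O1 each drop to a single bond. The step drawn here, read from left to right, is a hetero-Diels-Alder reaction of a diene with a heterodienophile. At the saddle point the reacting atoms form a ring of six atoms, and the shape is exo.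

The saddle point and the minima on both sides were optimised at B3LYP-D3(BJ)/def2-SVP, the geometry's own level. Each other level here is a single point on those structures. Open questions for later me: how high is the barrier at that level, what is the reaction energy, and how far do those two numbers differ when the basis set changes, when the functional changes, and when both change?

What follows is electronic energy at B3LYP-D3(BJ)/def2-SVP in the gas phase, with each barrier counted from the separated molecules, wherever nothing else is named. Getting the two molecules to the saddle point costs a 17.1 kcal/mol barrier in electronic energy above the separated molecules at B3LYP-D3(BJ)/def2-SVP in the gas phase. Across the whole step the calculation gives a reaction energy of -34.0 kcal/mol in electronic energy between the separate, relaxed molecules of the two sides at B3LYP-D3(BJ)/def2-SVP in the gas phase.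

Now the basis set, with the functional kept. The single point on those structures gives a 21.0 kcal/mol barrier in electronic energy above the separated molecules at B3LYP-D3(BJ)/def2-TZVP//B3LYP-D3(BJ)/def2-SVP in the gas phase. The whole step comes to a reaction energy of -27.0 kcal/mol in electronic energy between the separate, relaxed molecules of the two sides at B3LYP-D3(BJ)/def2-TZVP//B3LYP-D3(BJ)/def2-SVP in the gas phase. From B3LYP-D3(BJ)/def2-SVP to B3LYP-D3(BJ)/def2-TZVP//B3LYP-D3(BJ)/def2-SVP the barrier, counted from the separated molecules, rises by 3.9 kcal/mol; both barriers are in electronic energy in the gas phase.

Next the functional, with the basis set kept. Here the step needs a 15.1 kcal/mol barrier in electronic energy above the separated molecules at PBE0-D3(BJ)/def2-SVP//B3LYP-D3(BJ)/def2-SVP in the gas phase. The two sides stand at a reaction energy of -41.8 kcal/mol in electronic energy between the separate, relaxed molecules of the two sides at PBE0-D3(BJ)/def2-SVP//B3LYP-D3(BJ)/def2-SVP in the gas phase. From B3LYP-D3(BJ)/def2-SVP to PBE0-D3(BJ)/def2-SVP//B3LYP-D3(BJ)/def2-SVP the barrier, counted from the separated molecules, falls by 2.0 kcal/mol; both barriers are in electronic energy in the gas phase.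

The remaining level swaps functional and basis set in one move. Its single point on the saddle point yields a 24.1 kcal/mol barrier in electronic energy above the separated molecules at ωB97X-D/def2-TZVP//B3LYP-D3(BJ)/def2-SVP in the gas phase. For the two sides it returns a reaction energy of -32.2 kcal/mol in electronic energy between the separate, relaxed molecules of the two sides at ωB97X-D/def2-TZVP//B3LYP-D3(BJ)/def2-SVP in the gas phase. From B3LYP-D3(BJ)/def2-SVP to ωB97X-D/def2-TZVP//B3LYP-D3(BJ)/def2-SVP the barrier, counted from the separated molecules, rises by 7.0 kcal/mol; both barriers are in electronic energy in the gas phase.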